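Look at the two molecules as drawn, `CCC=[C:3]=[O:9]` and `O=[C:2]=[CH:1]Cl`. In the first, C3 is the central carbon of the ketene: it carries O9 and is doubly bonded to a carbon with an ethyl group. In the second, C2 carries its oxygen, and its neighbour C1 carries a chlorine and a hydrogen. What has to change? C1-C3 is a new bond, and C2-O9 is a new bond. C1-C2 drops to a single bond, and C3-O9 drops to a single bond. The product as drawn holds a four-membered ring with one oxygen in it. That ring has a chlorine on C1, a carbonyl group on C2 and, on C3, a double bond out to the carbon with the ethyl group.

The step drawn here, read from left to right, is a [2+2] cycloaddition of two ketenes to a 4-alkylidene beta-lactone (the diketene type).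

The saddle point of this step and the minima on both sides were optimised at B3LYP-D3(BJ)/def2-SVP; every other level here is a single point on those geometries. What do you ask next? How high is the barrier at each level? And how far does each number stand from the one at the geometry's own level?

The level is B3LYP-D3(BJ)/def2-SVP in the gas phase and the energies are given in electronic energy, unless something else is named; a barrier is counted from the separated molecules. For this step, the calculation finds a 15.9 kcal/mol barrier in electronic energy above the separated molecules at B3LYP-D3(BJ)/def2-SVP in the gas phase.

Now the single points. What does the first one give? The step carries a 20.1 kcal/mol barrier in electronic energy above the separated molecules at B3LYP/6-31G(d)//B3LYP-D3(BJ)/def2-SVP in the gas phase. Another functional gives a 14.0 kcal/mol barrier in electronic energy above the separated molecules at PBE0-D3(BJ)/def2-SVP//B3LYP-D3(BJ)/def2-SVP in the gas phase. A further functional brings a 19.1 kcal/mol barrier in electronic energy above the separated molecules at ωB97X-D/def2-SVP//B3LYP-D3(BJ)/def2-SVP in the gas phase. Keep that functional, change the basis set, and you have a 19.1 kcal/mol barrier in electronic energy above the separated molecules at ωB97X-D/6-311+G(d,p)//B3LYP-D3(BJ)/def2-SVP in the gas phase.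

What about the two sides of the step? You start with a -34.2 kcal/mol reaction energy in electronic energy between the separate, relaxed molecules of the two sides at B3LYP-D3(BJ)/def2-SVP in the gas phase. The first single point gives a -32.1 kcal/mol reaction energy in electronic energy between the separate, relaxed molecules of the two sides at B3LYP/6-31G(d)//B3LYP-D3(BJ)/def2-SVP in the gas phase. Next comes a -41.6 kcal/mol reaction energy in electronic energy between the separate, relaxed molecules of the two sides at PBE0-D3(BJ)/def2-SVP//B3LYP-D3(BJ)/def2-SVP in the gas phase. Then you read a -38.6 kcal/mol reaction energy in electronic energy between the separate, relaxed molecules of the two sides at ωB97X-D/def2-SVP//B3LYP-D3(BJ)/def2-SVP in the gas phase. The fifth entry is a -33.7 kcal/mol reaction energy in electronic energy between the separate, relaxed molecules of the two sides at ωB97X-D/6-311+G(d,p)//B3LYP-D3(BJ)/def2-SVP in the gas phase.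

Now hold each barrier against the geometry's own level, in the same order. What does each change do? First, in electronic energy in the gas phase, the change from B3LYP-D3(BJ)/def2-SVP to B3LYP/6-31G(d)//B3LYP-D3(BJ)/def2-SVP raises the barrier, counted from the separated molecules, by 4.1 kcal/mol. Next, in electronic energy in the gas phase, the change from B3LYP-D3(BJ)/def2-SVP to PBE0-D3(BJ)/def2-SVP//B3LYP-D3(BJ)/def2-SVP lowers the barrier, counted from the separated molecules, by 2.0 kcal/mol. Then, in electronic energy in the gas phase, the change from B3LYP-D3(BJ)/def2-SVP to ωB97X-D/def2-SVP//B3LYP-D3(BJ)/def2-SVP raises the barrier, counted from the separated molecules, by 3.1 kcal/mol. Finally, in electronic energy in the gas phase, the change from B3LYP-D3(BJ)/def2-SVP to ωB97X-D/6-311+G(d,p)//B3LYP-D3(BJ)/def2-SVP raises the barrier, counted from the separated molecules, by 3.2 kcal/mol.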